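Look at the drawings before anything else. Here is the ethyl ring, `CC[c:3]1[n:5][n:9][cH:8][n:4][n:1]1`, and here is the bromo ring, `Br[c:3]1[n:5][n:9][cH:8][n:4][n:1]1`; each meets propyne, `C[C:2]#[CH:11]`. What sits where? Both rings hold four nitrogens and two carbons, C3 and C8. C8 carries a hydrogen in both, and C3 carries the one group that differs: ethyl in one member, bromine in the other. On the alkyne, C2 bears the methyl group and C11 a hydrogen. Two bonds form, C3-C2 and C8-C11, and in the product N1-N4 and N5-N9 each rise to a double bond, while C2-C11 drops from a triple to a double bond and the ring's C-N bonds end as single bonds. The change sits directly on an atom that gains a bond.

What can you reason from the structures alone? The forecaster reasoned that the ring would act as the electron-poor partner and accept electrons from the filled orbital of the alkyne. The forecaster reasoned that bromine would pull on the ring and bring its accepting orbital down. It reasoned that ethyl would act as a mild donor and push that orbital up. The forecaster judged that the room each group takes up would matter about equally. It concluded that the bromo member should reach its transition state more easily, and it guessed a definite size for the gap.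

The level is ωB97M-V/def2-TZVP//B3LYP-D3(BJ)/def2-SVP in the gas phase, the energies are given in electronic energy and a barrier is counted from the separated molecules, unless something else is named. The blind forecast that the bromo member would have the lower barrier holds: the barrier in electronic energy above the separated molecules at ωB97M-V/def2-TZVP//B3LYP-D3(BJ)/def2-SVP in the gas phase for the ethyl member, 19.3 kcal/mol, is higher than that for the bromo member, 18.0 kcal/mol. From one member to the other, the barrier in electronic energy above the separated molecules at ωB97M-V/def2-TZVP//B3LYP-D3(BJ)/def2-SVP in the gas phase of the ethyl member lies 1.3 kcal/mol above that of the bromo member. Concerning the size of that gap, the blind forecast of 2.5 kcal/mol for the gap by which the bromo member would lie below the other, both barriers taken in electronic energy above the separated molecules at ωB97M-V/def2-TZVP//B3LYP-D3(BJ)/def2-SVP in the gas phase, came out 1.2 kcal/mol too large, which counts as a hit.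

What do the two transition states look like? By bond order is meant the Wiberg bond order in the IAO basis, by charge the IAO charge, at B3LYP-D3(BJ)/def2-SVP. The group that was changed stands on C3. What charge does that atom carry? The charge on C3 at the transition state of the bromo member, 0.08 e, is more negative than that at the transition state of the ethyl member, 0.18 e. Then look across the forming bond to C2, the alkyne carbon bearing the methyl group: the charge on C2 at the transition state of the ethyl member, 0.02 e, is more negative than that at the transition state of the bromo member, 0.05 e. How far have the two new bonds come, and what sits on C8 and C11? The two members are about the same in the share of its change in bond order that C3-C2 has made, the share of its change in bond order that C8-C11 has made, the charge on C8 and the charge on C11, all at the transition state. Inside the bromo member, set the two bonds against each other: at the transition state of the bromo member, C3-C2 is less advanced than C8-C11. And where on the path do the saddle points stand? The transition state is early in both members.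

Where does the step end? The ethyl member arrives at `CC[C@:3]12[N:5]=[N:9][C@H:8]([CH:11]=[C:2]1C)[N:4]=[N:1]2`, the bromo member at `C[C:2]1=[CH:11][C@H:8]2[N:9]=[N:5][C@:3]1(Br)[N:1]=[N:4]2`, each with C3 now bonded to C2. The reaction energy in electronic energy between the separate, relaxed molecules of the two sides at ωB97M-V/def2-TZVP//B3LYP-D3(BJ)/def2-SVP in the gas phase for the bromo member, -40.1 kcal/mol, is lower than that for the ethyl member, -38.5 kcal/mol. Back to the barriers once again: the barrier in electronic energy above the separated molecules at B3LYP-D3(BJ)/def2-SVP in the gas phase for the ethyl member, 14.7 kcal/mol, is higher than that for the bromo member, 13.3 kcal/mol.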